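Which bonds have to be made and which broken in `CC[CH:6]=[N+:2]=[N-:3].C/[N:8]=[CH:7]/CC(F)(F)F>>CC[C@H:6]1[N:2]=[N:3][N:8](C)[C@@H:7]1CC(F)(F)F`?

The step drawn here, read from left to right, is a 1,3-dipolar cycloaddition of a diazo compound to an imine. Two bonds have to be made, C6-C7 and N3-N8. Nothing in the drawing has to be broken outright: C6-N2 drops to a single bond, C7-N8 drops to a single bond, and N2-N3 is drawn as a double bond on both sides of the arrow.

Take the left-hand molecule, the diazo compound. It holds a chain of three atoms, C6, N2 and N3, joined by two double bonds, with a formal plus charge on N2 and a formal minus charge on N3. C6 is the carbon end of that chain and bears one hydrogen and an ethyl group. N3 is the nitrogen end and bears nothing further.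

The second molecule is the imine, whose double bond joins C7 to N8. N8 bears a methyl group. C7 bears one hydrogen and a trifluoroethyl group: a methylene carbon attached to C7, then a trifluoromethyl group on that carbon.

Now join the ends. C6 at one end of the chain meets C7 of the imine, and N3 at the other end meets N8. At the saddle point the reacting atoms form a ring of five atoms.

The product holds one new ring of five atoms, three nitrogens and two carbons, running C6, N2, N3, N8, C7 and back to C6. C6 now bears hydrogen, the ethyl group, N2 and C7; C7 bears hydrogen, the trifluoroethyl group, N8 and C6. Each of these two carbons is a stereocentre, with its configuration as drawn. N8 bears its methyl group, C7 and N3, and the product is drawn neutral.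

Counted from the separated molecules; in this class two molecules meet at the saddle point; all at B3LYP-D3(BJ)/def2-SVP in the gas phase, the geometries and harmonic frequencies too. The energy that vibrations keep at absolute zero, the zero-point energy, differs between starting point and saddle point: that difference is added. 13.8 kcal/mol in electronic energy, 15.3 kcal/mol with zero-point energy: a correction of +1.5 kcal/mol. Over 54 counted reactions of the class: a median of +1.7 kcal/mol, +1.2 kcal/mol to +2.1 kcal/mol for four in five. For a further reaction of the class: its electronic barrier plus 1.7 kcal/mol, margin 0.5 kcal/mol: enough in at least four of five counted reactions. Here: 13.8 kcal/mol plus 1.7 kcal/mol makes 15.5 kcal/mol, against 15.3 kcal/mol computed: 0.2 kcal/mol apart, inside the margin.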